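`CC[C:9]#[N+:1][CH2-:7].c1cncc([C:2]#[CH:3])c1>>CC[C:9]1=[N:1][CH2:7][C:2](c2cccnc2)=[CH:3]1`

`CC[C:9]#[N+:1][CH2-:7].CS[C:2]#[CH:3]>>CC[C:9]1=[N:1][CH2:7][C:2](SC)=[CH:3]1`

One class holds both reactions shown: taken from left to right as drawn, either one is a 1,3-dipolar cycloaddition of a nitrile ylide to an alkyne.

A single group separates the two reactions: C2 bears a 3-pyridyl ring in the 3-pyridyl member and a methylthio group in the methylthio member. On the left-hand side of each stand two molecules. One is common to both members: the nitrile ylide, with an ethyl group on C9, a formal positive charge on N1 and a formal negative charge on the methylene carbon C7. The other is a terminal alkyne with the triple bond C3-C2, where C3 bears a hydrogen and C2 bears the varied group. On the right-hand side of each stands one molecule, a five-membered ring of the atoms C9, N1, C7, C2 and C3, with no formal charges. Two bonds form, C9-C3 and C7-C2, and none breaks. C3-C2 is a double bond in the ring, and the carbon-nitrogen triple bond of the ylide is a double bond there too. The varied group sits directly on C2 on both sides, and C2 is an atom of the new bond C7-C2. Sulfur is the attached atom in the methylthio member, and a ring carbon is the attached atom in the 3-pyridyl member.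

A difference of 1.0 kcal/mol or less is too close to call; above that, the lower reaction energy is the more negative or less positive one; either member's reaction energy is a difference between the separate, relaxed molecules of the two sides: right-hand side less left-hand side; the reaction energies compared are electronic ones, from the single level B3LYP-D3(BJ)/def2-SVP; the structures of reactants and products were optimised once, in the gas phase, and both media use them.

The reaction energies in the gas phase are -94.6 kcal/mol (the 3-pyridyl member) and -97.5 kcal/mol (the methylthio member); the two differ by 2.9 kcal/mol, with the methylthio member the lower.

Taken in a conductor-like polarizable continuum model of acetonitrile, the reaction energy is -94.3 kcal/mol in the 3-pyridyl member's case and -96.7 kcal/mol in the methylthio member's, so that the methylthio member lies 2.4 kcal/mol lower.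

On paper, the methylthio member's reaction forwards and the 3-pyridyl member's backwards add up to an exchange, whose energy is the methylthio member's reaction energy less the 3-pyridyl member's.

The step from the gas phase to the conductor-like model of acetonitrile changes the reaction energy of the 3-pyridyl member by +0.3 kcal/mol and that of the methylthio member by +0.8 kcal/mol; the difference reads -2.9 kcal/mol in the gas phase and -2.4 kcal/mol in the conductor-like model of acetonitrile and so changes by 0.5 kcal/mol.

Within the class (330 counted pairs from 305 reactions), signs aside, the median is 1.0 kcal/mol for a reaction energy's shift and 0.3 kcal/mol for a difference's change, and 0.6 kcal/mol bounds the change in eight pairs out of ten; ranking is possible in the gas phase for 193 pairs: in the conductor-like model of acetonitrile the ranking comes out the same in 177, opposite in none, too close to call in 16; the pairs counted for the class include this pair.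

In the case of one more pair from this class, take the difference as it stands in the gas phase and use that value in the conductor-like model of acetonitrile: eight pairs out of ten stay within 0.6 kcal/mol; in 177 of the 193 ranked pairs the lower member stays the same; single reaction energies are shifted at least twice as much, 1.0 kcal/mol against 0.3 kcal/mol in the median; the 0.6 kcal/mol reflects how the differences scatter, not how accurate the continuum model is.

The rule, applied to this pair, misses by 0.5 kcal/mol, within the 0.6 kcal/mol allowed; in the gas phase as in the conductor-like model of acetonitrile, the lower reaction energy belongs to the methylthio member.

How often such an estimate holds was counted on some computed cases of the class; for further cases it may hold less often.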